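`C[S@:3]([CH2:1][CH3:7])=[N:8]S(=O)(=O)c1ccccc1F`

What sits at the reacting atoms? The sulfur S3 carries three groups: a methyl group, an ethyl group and, through a double bond, the nitrogen N8. The ethyl group is attached by its methylene carbon C1, and its terminal carbon C7 bears H7, one of three hydrogens on that carbon. N8 carries a sulfonyl group, whose sulfur is joined to a benzene ring with a fluorine on the ring carbon next to the point of attachment. S3 is drawn with a defined configuration.

What does the reaction look like as drawn? It is `C[S@:3]([CH2:1][CH3:7])=[N:8]S(=O)(=O)c1ccccc1F>>[CH2:7]=[CH2:1].C[S:3][NH:8]S(=O)(=O)c1ccccc1F`.

The step drawn here, read from left to right, is a syn elimination of a sulfilimine over five centres, the nitrogen taking the beta hydrogen, giving an alkene and a sulfenamide.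

Which atoms take part? They are N8, S3, C1, C7 and H7. In the reactant, S3 is bonded to N8 and to C1, C1 to C7, and C7 to H7, while N8 and H7 are unbonded.

Which bonds change? H7-C7 breaks and H7-N8 forms. C1-S3 breaks, which detaches the ethyl carbons from sulfur. C7-C1, drawn single in the reactant, rises to a double bond.

What is new in the products? One molecule gives two. C7 and C1 are now the two methylene ends of ethene. In the sulfenamide, S3 bears only the methyl group and N8, through a link drawn single, and N8 bears the former H7.

Measured from the reactant at its lowest located minimum, the two barriers share one level, B3LYP-D3(BJ)/def2-SVP in the gas phase, which also gave geometries and harmonic frequencies; in this class one molecule passes through the saddle point. At absolute zero the vibrations still hold energy, the zero-point energy; its change up to the saddle point corrects the electronic barrier.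

This step's barrier goes from 25.0 kcal/mol in electronic energy to 21.3 kcal/mol with zero-point energy: by -3.7 kcal/mol. 95 steps counted for the class: a median correction of -3.7 kcal/mol, four in five between -3.9 kcal/mol and -3.5 kcal/mol; this step's correction lies inside that range.

Taking 3.7 kcal/mol off the electronic barrier of each of these steps gave the one with zero-point energy to within 0.2 kcal/mol in at least four cases in five: the margin to keep. For this step the median correction gives 21.3 kcal/mol, the computed barrier 21.3 kcal/mol: a gap of 0.0 kcal/mol, inside the margin. With the geometries unchanged, a better level, ωB97M-V/def2-TZVP, gives this step an electronic barrier of 36.4 kcal/mol.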